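What is the saddle point of this step like: how far along its path does it lie, and does it stand with the other steps of its class?

Start at the reactant end of the path, where no bond has begun to change yet, and read the structures. The step as drawn is `CC(C)C[C:3](/[CH:7]=[N:6]/C)=[CH:8]/[O:2][C:4](C)=O>>CC(C)C/[C:3](=[CH:7]/[N:6](C)[C:4](C)=O)[CH:8]=[O:2]`. As drawn, from left to right, this step is a 1,5-shift of an acyl group from oxygen to nitrogen.

Take the reactant atom by atom. N6 is an imine nitrogen: it carries a methyl group and is double bonded to C7. C7 carries a hydrogen and a single bond to C3. C3 is the branching point of the molecule: it holds the isobutyl group, the single bond to C7 and a double bond to C8. C8 carries a hydrogen and is singly bonded to O2. O2 is the ester oxygen that joins this chain to C4, and C4 is the carbonyl carbon of the acetyl group, with its methyl group and its doubly bonded oxygen, which bears no label. The labelled atoms thus lie on one open chain that runs N6, C7, C3, C8, O2, with the acetyl group on the oxygen end and the methyl group on the nitrogen end.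

What must change can now be read off. N6-C4 forms: the acetyl carbon takes up a bond to the nitrogen at the other end of the chain. O2-C4 breaks: the same carbon parts from the oxygen. That one carbon moves from O2 to N6 and keeps its methyl group and its carbonyl oxygen. Between these two atoms the drawn bonds change too. C7-C3 rises to a double bond. C3-C8 drops to a single bond. N6-C7 drops to a single bond. C8-O2 rises to a double bond.

Now read the product end. N6 holds three single bonds, to its methyl group, to C7 and to C4, and the acetyl group on it makes an amide. C7 carries its hydrogen and stands double bonded to C3. C3 holds the isobutyl group and bears C8 through a single bond. C8 carries its hydrogen and is double bonded to O2, which makes an aldehyde group.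

Energies are electronic, at B3LYP-D3(BJ)/def2-SVP in the gas phase, counted from the minimum at the reactant end of the path; how far a bond has come means the share made of its change in Wiberg bond order between the path's two ends. The barrier comes to 8.9 kcal/mol, the reaction energy to -5.6 kcal/mol. At the saddle point N6-C4 measures 1.83 Å (bond order 0.47) and O2-C4 measures 1.55 Å (bond order 0.69). 37%: so far, on the mean, the two forming and breaking bonds have come at the saddle point; over 35 steps of the class, computed alike, the median is 37%, and the middle eight tenths run from 31% to 41%: this step lies inside that span. These steps split at their median reaction energy, -6.4 kcal/mol: the more downhill half has its saddle points at a median of 35%, the other half at 37%: in this class the bonds have come less far at the saddle points of the more downhill steps; this step is of the less downhill half. Three classes, computed alike and ordered by their median reaction energies, each with that median and, behind it, the median of how far the bonds have come at its saddle points: 42 steps of the kind a 1,3-dipolar cycloaddition of a nitrile imine to an imine: -52.4 kcal/mol, 21%; 37 steps of the kind a [2+2] cycloaddition of two ketenes to a cyclobutane-1,3-dione: -27.5 kcal/mol, 39%; this step's own class, 35 steps: -6.4 kcal/mol, 37%. Eight of ten or more of the steps of this step's class keep within 6 points of its median; allow for as much on a next step of the class; less far the more downhill that next step is.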